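Exam question: how does the step `CC(N)C[CH2:6][C:9](N)(O)[OH:1]>>N[C:9](O)=[O:1].CC(N)C[CH3:6]` run along its path, and how high is its barrier?

C9 carries an amino group, a hydroxyl group and the hydroxyl group O1-H1, and its fourth bond runs to the methylene carbon C6. From C6 the chain runs through a second methylene group to a carbon that bears an amino group and a methyl group. Comparing the two sides of the reaction, C6-H1 forms, O1-H1 breaks and C9-C6 breaks, while C9-O1 rises to a double bond. At the transition state the reacting atoms O1, H1, C6 and C9 form a ring of four atoms.

From the structures one would expect a costly step. The forecaster reasoned that the angle at H1 would be far from linear and that orbital overlap would be poor. It argued that C6 would be an unactivated centre for the incoming hydrogen. The forecaster thought that the new carbonyl bond at C9 should pay back part of that cost. The forecaster reasoned that the groups on C9 would push electron density into C9-C6 as O1 lost H1. C9-C6 was expected to change before C6-H1, and C6 would build carbanion-like character. The transition state should be central, and the path should run in two stages, a stretch and then a transfer.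

For the numbers, unless something else is named, an energy here is an electronic energy at B3LYP-D3(BJ)/def2-SVP in the gas phase, and a barrier is counted from the minimum at the reactant end of the path. In the same way, charges are IAO charges and bond orders are Wiberg bond orders in the IAO basis.

Where does the transition state lie on the way? The transition state lies at 57% of the stretch of the path in which the bonds change. The bonds to read there are C6-H1, O1-H1 and C9-C6. 57% into the stretch of the path in which the bonds change, the electronic energy at B3LYP-D3(BJ)/def2-SVP in the gas phase stands at 74.0 kcal/mol above the minimum at the reactant end of the path; C6-H1 is 1.57 Å long (bond order 0.27), O1-H1 is 1.16 Å long (0.43), C9-C6 is 2.23 Å long (0.29).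

The height of this saddle point comes out as a 78.5 kcal/mol barrier in electronic energy above the minimum at the reactant end of the path at ωB97M-V/def2-TZVP//B3LYP-D3(BJ)/def2-SVP in the gas phase. Beside it stands a 74.0 kcal/mol barrier in electronic energy above the minimum at the reactant end of the path at B3LYP-D3(BJ)/def2-SVP in the gas phase. The blind forecast of 60.0 kcal/mol for the barrier in electronic energy above the minimum at the reactant end of the path at B3LYP-D3(BJ)/def2-SVP in the gas phase came out 14.0 kcal/mol too low.

As for the position, the blind forecast that the transition state would be central holds: the three forming and breaking bonds have made 49% of their change in bond order at the transition state, on average: by that measure (under 40% early, over 60% late) it is central; where it lies on the way, in per cent of the stretch, is another measure.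

Do the bonds change together or one after the other? C9-C6 is half changed at 48% of the stretch of the path in which the bonds change, O1-H1 is half changed at 58% of that stretch, and C6-H1 is half changed at 65% of that stretch. C9-C6 is further along than C6-H1 at the transition state. On the sequence, the blind forecast that C9-C6 would change before C6-H1 along the path has the numbers leaning in its favour: they put C9-C6 ahead, though not by enough on every measure for a firm call. The forecast that the path would run in two stages does not hold: the path runs in one stage.

The next point again concerns C6-H1, O1-H1 and C9-C6. 99% into the stretch of the path in which the bonds change, the electronic energy at B3LYP-D3(BJ)/def2-SVP in the gas phase stands at 20.9 kcal/mol above the minimum at the reactant end of the path; C6-H1 is 1.06 Å long (bond order 0.86), O1-H1 is 1.66 Å long (0.03), C9-C6 is 2.42 Å long (0.01). At 99% of that stretch the path is not yet at its end: the energy there lies 31.6 kcal/mol above the minimum at the product end of the path. The step has a reaction energy in electronic energy between the minima at the two ends of the path at B3LYP-D3(BJ)/def2-SVP in the gas phase that comes to -10.7 kcal/mol.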